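Which bonds have to be made and broken in `CC[C@@:4]1(F)[CH:1]=[CH:7][C:5]1=O>>CC/[C:4](F)=[CH:1]/[CH:7]=[C:5]=O`? As drawn, from left to right, this step is an electrocyclic ring opening of a cyclobutenone to a vinylketene. C5-C4 breaks, and the product has no bond between atoms that stand unbonded in the reactant. The reactant is a neutral ketone with a four-membered ring and one carbon-carbon double bond. In that ring C5 carries the carbonyl oxygen, C4 is the saturated carbon, bearing fluorine and an ethyl group, and C1 and C7 each carry one hydrogen. C4 is a stereocentre as drawn. The product is an open chain ending in a ketene unit, in which C5 holds its oxygen by a double bond and has C7 as its only carbon partner. C5-C7 rises to a double bond, C1-C4 rises to a double bond, and C7-C1 drops to a single bond. In the product C4 is an alkene carbon bearing fluorine and the ethyl group, and its double bond is drawn with the ethyl group trans to C7.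

A reaction energy is the difference between the reactant and the product, each at its lowest located minimum; the energies are electronic, in the gas phase; the two levels differ in how the energy is computed, not in the structures: the geometries are those of B3LYP-D3(BJ)/def2-SVP. From M06-2X/def2-TZVP to ωB97M-V/def2-TZVP this step's reaction energy goes from -7.7 kcal/mol to -5.0 kcal/mol; the shift is +2.7 kcal/mol. Among the 919 steps counted for this class, the same change of level shifts the reaction energy by +2.5 kcal/mol in the median, by +2.0 kcal/mol to +3.1 kcal/mol in eight of ten; among those counted, this step lies inside that span. As to a further step of the class, the estimate of the reaction energy at ωB97M-V/def2-TZVP is the value at M06-2X/def2-TZVP plus 2.5 kcal/mol, allowing 0.6 kcal/mol (how far that span reaches from its median); that margin is on the change of level alone. On this step: -7.7 kcal/mol plus 2.5 kcal/mol gives -5.2 kcal/mol, where ωB97M-V/def2-TZVP gives -5.0 kcal/mol; the difference, 0.2 kcal/mol, is inside the margin.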